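`Fc1cc(F)cc(CC[S@H+:2][SiH2-:8])c1`

The bonds that have to be made and broken both involve H2 in `Fc1cc(F)cc(CC[S@H+:2][SiH2-:8])c1>>Fc1cc(F)cc(CC[S:2][SiH3:8])c1`: Si8-H2 forms and S2-H2 breaks. The step drawn here, read from left to right, is a shift of a hydrogen from sulfur to silicon in the Lewis adduct of a silylene with a single thiol molecule, the second half of the insertion into the S-H bond, computed in the gas phase. The reactant is built on a benzene ring of six carbon atoms that bears two fluorine atoms and a two-carbon chain, the three substituents standing meta to one another. The chain consists of two methylene groups, and the outer one is bonded to S2. As drawn, S2 has three neighbours, namely that methylene carbon, H2 and Si8, and carries a formal positive charge. Si8 is bonded to S2 and to two hydrogens of its own, and carries a formal negative charge. The two formal charges stand on adjacent atoms, and H2 passes between these same two atoms. The product is neutral: Si8 now bears three hydrogens, the former H2 among them, and S2 has two neighbours, the methylene carbon and Si8. The geometries come from B3LYP-D3(BJ)/def2-SVP; the barriers, electronic energies in the gas phase, count from the reactant at its lowest located minimum. The barrier of this step: 17.4 kcal/mol at B3LYP/def2-SVP; 17.1 kcal/mol at B3LYP-D3(BJ)/def2-SVP; the move, -0.3 kcal/mol. In its class, 141 steps computed alike, the same change comes to +0.7 kcal/mol in the median and to between -0.7 kcal/mol and +2.0 kcal/mol in eight of ten: this step lies inside that span. The class moves by +0.7 kcal/mol in the median, by less than its allowance; on a single step the median may help or not; take what B3LYP/def2-SVP gives for the barrier of a next step computed alike, add the class's median, and the result estimates the B3LYP-D3(BJ)/def2-SVP barrier within an allowance of 1.4 kcal/mol: in eight of ten cases or more a counted step stayed within the allowance. By themselves this step's two barriers differ by 0.3 kcal/mol; once the median is added the distance is 1.0 kcal/mol (the sum: 18.1 kcal/mol): within the allowance; here the barrier at B3LYP/def2-SVP taken as it is lies nearer than the sum. This step is itself among the 141 steps counted.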